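In `c1ccc([C:6](=[O:7])[N-:2][N+:5]#[C:3]c2ccccn2)cc1>>c1ccc(-[c:6]2[o:7][c:3](-c3ccccn3)[n:5][n:2]2)cc1` one bond has to be made, C3-O7, and none has to be broken outright. All the other changes are changes of bond order between atoms that stay joined.

The reactant `[O:7]=[C:6]([N-:2][N+:5]#[C:3]c1ccccn1)c1ccccc1` is an open chain that runs O7, C6, N2, N5, C3. O7 is the carbonyl oxygen and C6 the carbonyl carbon, which also carries the phenyl group. N2 bears the formal negative charge and is bound to C6 and to N5. N5 bears the formal positive charge and is joined to C3 by a triple bond. C3 carries a six-membered ring with one nitrogen, attached through the carbon next to that ring nitrogen. The two formal charges cancel, so the reactant is neutral overall.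

The ends of the chain are O7 and C3, and joining them closes a ring. The product `c1ccc(-[c:6]2[n:2][n:5][c:3](-c3ccccn3)[o:7]2)cc1` holds a five-membered ring with one oxygen and two nitrogens, and it carries no formal charge. Its ring atoms run O7, C6, N2, N5, C3 and back to O7. The phenyl group stays on C6 and the six-membered ring with its one nitrogen stays on C3. The two nitrogens remain bonded to each other.

With the product's ring written in localised bonds, C6-O7 drops to a single bond, N2-C6 rises to a double bond, and the triple bond C3-N5 drops to a double bond.

No structure was relaxed in a solvent: each number there rests on single points at the gas-phase geometries and is set against the gas phase; energies are electronic, at B3LYP-D3(BJ)/def2-SVP, the barrier counted from the minimum at the reactant end of the path; 0.5 kcal/mol or less counts as about the same.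

The calculation finds a barrier of 6.8 kcal/mol in the gas phase for this closure.

For acetonitrile, the conductor-like model raises the barrier by 1.6 kcal/mol; SMD raises it by 1.8 kcal/mol.

For toluene, the conductor-like model raises the barrier by 0.9 kcal/mol; SMD raises it by 1.5 kcal/mol.

Of the two solvents in the conductor-like model, acetonitrile gives the higher barrier, by 0.7 kcal/mol.

The charges are IAO charges.

The labelled atoms are, as drawn, the carbonyl oxygen O7, the carbonyl carbon C6, the two chain nitrogens N2 and N5, and C3, which bears the six-membered ring; at them C3-O7 forms, while N2-C6, C3-N5 and C6-O7 change their bond order.

The labelled atoms bear about as much charge, whatever its sign, at the transition state as at the reactant end of the path.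

Take 100 steps computed alike whose labelled atoms bear about as much charge, signs aside, at the transition state: acetonitrile in the conductor-like model lowers the barrier in 46 of them, leaves it about the same in 36 and raises it in 18; this step is among the 18 with the higher barrier; in SMD acetonitrile raises this step's barrier.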